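The cyanomethyl member: `[N-:4]=[N+:8]=[O:2].C/[CH:9]=[CH:7]/CC#N>>C[C@@H:9]1[O:2][N:8]=[N:4][C@H:7]1CC#N`. The propanoyl member: `[N-:4]=[N+:8]=[O:2].CCC(=O)/[CH:7]=[CH:9]/C>>CCC(=O)[C@H:7]1[N:4]=[N:8][O:2][C@@H:9]1C`. Taken from left to right as drawn, each of the two reactions is a 1,3-dipolar cycloaddition of nitrous oxide to an alkene.

Same in both members: the left-hand side is nitrous oxide, a chain of N4, N8 and O2 with N8 in the middle, plus an alkene whose double bond joins C7 and C9, with a methyl group on C9. The right-hand side is a single molecule built on a ring of five atoms: O2, N8, N4, C7, C9. Two bonds are new there, O2-C9 and N4-C7, and these close the ring. No bond is gone outright. C9-C7 drops to a single bond, and O2-N8 drops to a single bond. The formal charges on N4 and N8 are gone from the right-hand side.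

The one changed group is the substituent on C7. In the cyanomethyl member it is a methylene carbon carrying the cyano group. In the propanoyl member it is bonded to C7 through its carbonyl carbon, which also carries an ethyl group. On the left-hand side the group is on C7, one end of the double bond, so it is right on an atom whose bonds change. On the right-hand side it is on C7 again, now a ring carbon bonded to N4.

The same structures, optimised at B3LYP-D3(BJ)/def2-SVP, are used for both kinds of energy, and the harmonic frequencies come from that level; lower means more negative or less positive, and a lower member is named only where the two differ by more than 1.0 kcal/mol; what is compared throughout is the reaction energy at B3LYP-D3(BJ)/def2-SVP in the gas phase; a reaction energy is, for both members, the difference between the separate, relaxed molecules of the two sides, left-hand side subtracted from right-hand side; the zero-point-corrected energy of a molecule is its electronic energy together with what its harmonic vibrations hold at absolute zero. Taken in electronic energy, the reaction energy is -8.0 kcal/mol in the cyanomethyl member's case and -5.4 kcal/mol in the propanoyl member's: a difference of 2.6 kcal/mol, and the cyanomethyl member lies lower. The cyanomethyl member's reaction energy in the zero-point-corrected energy amounts to -4.7 kcal/mol, the propanoyl member's to -2.4 kcal/mol: a difference of 2.3 kcal/mol, and the cyanomethyl member lies lower. On paper, the propanoyl member's reaction forwards and the cyanomethyl member's backwards add up to an exchange, whose energy is the propanoyl member's reaction energy less the cyanomethyl member's. Between electronic energy and the zero-point-corrected energy the shifts in reaction energy are +3.3 kcal/mol for the cyanomethyl member, +3.0 kcal/mol for the propanoyl member; with its sign, the difference is +2.6 kcal/mol before and +2.3 kcal/mol after the change, 0.3 kcal/mol apart. In this class, where 242 pairs of 211 reactions are counted, a pair's difference changes by a median of 0.2 kcal/mol, against 3.2 kcal/mol for a reaction energy alone, both as sizes; in eight pairs out of ten the change is 0.3 kcal/mol or less; 177 pairs can be ranked in electronic energy, and in the zero-point-corrected energy the ranking is unchanged in 172, reversed in none and lost, as too close, in 5; this pair is one of the pairs counted for the class. If a further pair from the class is to be judged, estimate the difference in the zero-point-corrected energy by the one in electronic energy; eight times out of ten the two lie within 0.3 kcal/mol; the ranking is kept in 172 of 177 ranked pairs; one reaction energy alone shifts by 3.2 kcal/mol in the median, at least double the 0.2 kcal/mol of a difference; whether the harmonic treatment is right in itself, these counts do not say. Carried over unchanged, this pair's difference would be off by 0.3 kcal/mol, within the 0.3 kcal/mol allowed; the cyanomethyl member stays the lower member, in electronic energy and in the zero-point-corrected energy.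

How often such an estimate holds was counted on some computed cases of the class; for further cases it may hold less often.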